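`C/[N+:2]([CH2-:5])=[CH:8]/[C:3](C)=O.FC(F)(F)[CH:4]=[CH2:9]>>C[N:2]1[CH2:5][CH2:9][C@@H:4](C(F)(F)F)[C@H:8]1[C:3](C)=O`

`C/[N+:2]([CH2-:5])=[CH:8]/[C:3](C)=O.N#CC[CH:4]=[CH2:9]>>C[N:2]1[CH2:5][CH2:9][C@H:4](CC#N)[C@@H:8]1[C:3](C)=O`

One class holds both reactions shown: taken from left to right as drawn, either one is a 1,3-dipolar cycloaddition of an azomethine ylide to an alkene.

The trifluoromethyl member and the cyanomethyl member have one and the same ylide on the left-hand side, and the changes between labelled atoms are identical in the two. Each left-hand side holds two molecules. One is the ylide, whose nitrogen N2 carries a methyl group, the methylene end C5 and a double bond to C8, with an acetyl group attached to C8 through its carbonyl carbon C3. The other is a terminal alkene, in which C9 is the methylene end and C4 the substituted carbon. N2 bears a formal positive charge and C5 a formal negative one. Each right-hand side holds one uncharged molecule with a five-membered ring of N2, C5, C9, C4 and C8. Two bonds form, C8-C4 and C5-C9, and these close the ring. No bond breaks. C4-C9 drops to a single bond, and the carbon-nitrogen double bond of the ylide is drawn single on the right-hand side. The one group that is changed stands on C4, an atom whose bonds change, on both sides: the trifluoromethyl member has a trifluoromethyl group there, bonded through its carbon, and the cyanomethyl member a cyanomethyl group, whose methylene carbon is bonded to C4 and separates the cyano group from it.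

Either member's reaction energy is a difference between the separate, relaxed molecules of the two sides: right-hand side less left-hand side; neither the kind of energy nor the medium changes: each number is an electronic reaction energy in the gas phase; lower means more negative or less positive, and a lower member is named only where the two differ by more than 1.0 kcal/mol; the same structures, those optimised at B3LYP-D3(BJ)/def2-SVP, are used at both levels.

At B3LYP/def2-SVP, -45.2 kcal/mol is computed as the reaction energy of the trifluoromethyl member, -43.6 kcal/mol as that of the cyanomethyl member: the trifluoromethyl member is lower in reaction energy by 1.6 kcal/mol.

At B3LYP-D3(BJ)/def2-SVP the reaction energy of the trifluoromethyl member is -54.0 kcal/mol and that of the cyanomethyl member -52.2 kcal/mol; the two differ by 1.8 kcal/mol, with the trifluoromethyl member the lower.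

Subtracting the trifluoromethyl member's reaction energy from the cyanomethyl member's gives the energy of a formal exchange: the cyanomethyl member's reaction forwards, the trifluoromethyl member's backwards.

The shifts from B3LYP/def2-SVP to B3LYP-D3(BJ)/def2-SVP are -8.8 kcal/mol (the trifluoromethyl member) and -8.6 kcal/mol (the cyanomethyl member); the difference was +1.6 kcal/mol and becomes +1.8 kcal/mol: a change of 0.2 kcal/mol.

In this class, where 381 pairs of 354 reactions are counted, one reaction energy shifts by 7.8 kcal/mol and a pair's difference by 0.7 kcal/mol (median sizes); in eight pairs out of ten the difference changes by 1.3 kcal/mol at most; 302 pairs can be ranked at B3LYP/def2-SVP, and at B3LYP-D3(BJ)/def2-SVP the ranking is unchanged in 269, reversed in 2 and lost, as too close, in 31; this pair is part of that count.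

For a pair of the class that was not counted, no correction is applied: the difference at B3LYP/def2-SVP is taken over at B3LYP-D3(BJ)/def2-SVP, and eight times out of ten that misses by 1.3 kcal/mol or less; the lower member stays the lower in 269 of 302 pairs that can be ranked; for a single reaction energy the median shift is 7.8 kcal/mol, two times the difference's 0.7 kcal/mol or more; the counts compare one setting with the other and give no verdict on either level.

Carried over unchanged, this pair's difference would be off by 0.2 kcal/mol, within the 1.3 kcal/mol allowed; the ranking is the same both times: the trifluoromethyl member lies lower at B3LYP/def2-SVP and at B3LYP-D3(BJ)/def2-SVP.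

How often such an estimate holds was counted on some computed cases of the class; for further cases it may hold less often.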